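How high is the barrier in each of these two amides? The coordinates and energies rest on the neural network potential OrbMol v2. Start with the drawings: compound P is `c1(c(c(-c2ccc(Cl)cc2)n(c1C(F)(F)F)CO[C:1](=[O:7])[C:2]([NH:4][c:5]1ccccc1)=[O:6])C#N)Br`, and compound Q is `c1cc([c:11]([NH:9][C:15](=[O:8])[c:14]2[o:13]c(c[cH:12]2)-c2cc(Cl)ccc2Cl)[c:10](c1)OC)C`. The step, each time, is a rotation about the bond from carbon to nitrogen of an N-aryl amide. At the moving part, both have a carbonyl carbon bonded to a nitrogen, and that nitrogen carries a hydrogen and an aromatic ring. In both, the atom attached to the carbonyl carbon also carries an oxygen: O7 on C1 in compound P, O13 on C14 in compound Q. The differences start at those atoms. In compound P, C1 is an ester carbonyl carbon, and the ring on N4 is an unsubstituted phenyl. In compound Q, C14 belongs to a furan ring, and the ring on N9 has a methoxy group and a methyl group at its two ortho positions. Further out, the ester oxygen of compound P leads through a methylene group to the nitrogen of a pyrrole ring bearing cyano, bromo, trifluoromethyl and chlorophenyl groups, while the furan of compound Q bears a dichlorophenyl group.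

Compound P first. In the starting form C5 of compound P stands on the side of O6, and in the final form H4 does. Energies are gas-phase electronic energy, counted from the first minimum. The path crosses a saddle point 22.4 kcal/mol above the start for compound P. One starting conformer of each molecule was followed. The end of compound P lies 5.4 kcal/mol above the start. C2-N4 of compound P reads 1.43 Å at the top of the barrier, against 1.35 Å in the starting form and 1.36 Å in the final form. The distance H4···O7 of compound P moves from 2.2 Å through 3.8 Å at the top of the barrier to 3.9 Å. The group joined through C1-C2 of compound P turns as well. A turn about N4-C5 of compound P comes with the motion. OrbMol v2 was fitted to ωB97M-V with def2-TZVPD.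

Now the second drawing. C11 and H9 of compound Q trade places: C11 is on the side of O8 in the starting form, H9 in the final form. In the starting form the torsion O8-C15-N9-H9 of compound Q is about -165°, at the top of the barrier 62°, in the final form about 0°. The torsion angle O8-C15-N9-C11 of compound Q is about -10° in the starting form, -64° at the top of the barrier and about -150° in the final form. At the top of the barrier both groups on N9 of compound Q lean toward O8, one on each face of the carbonyl plane. The energy profile runs through a climb of 15.9 kcal/mol to the saddle point for compound Q and 13.0 kcal/mol for the reverse step of compound Q. The second minimum of compound Q sits 2.9 kcal/mol above the first. C15-N9 of compound Q is 1.37 Å in the starting form, 1.44 Å at the top of the barrier and 1.37 Å in the final form. At the top of the barrier the total of the bond angles around N9 of compound Q comes to about 335°; it is 354° in the starting form and 354° in the final form. The distance H9···O13 of compound Q goes from 2.2 Å in the starting form to 3.4 Å at the top of the barrier and to 3.8 Å in the final form. The group joined through C11-N9 of compound Q turns as well. At the top of the barrier the departure from flat about C11-N9 of compound Q comes to about 45°; it is about 60° in the starting form and about 50° in the final form. At the top of the barrier the twist about C15-C14 (zero when flat) of compound Q comes to about 5°; it is about 5° in the starting form and about 15° in the final form.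

Time to line the two up. Each molecule has one computed transition state here, and others may exist. Now the barriers, side by side. From compound Q to compound P the barrier goes up by 6.5 kcal/mol. Last note, back at the drawings. These are different molecules, so a gap in barrier need not come from the axis alone.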